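`FC(F)(F)O/[CH:8]=[CH:9]\[CH2:3][O:4][CH:7]=[CH2:6]`

C6 has to be joined to C8 and O4 has to be cut from C3: the C6-C8 bond forms and the O4-C3 bond breaks. Around those two changes, C7-O4 rises to a double bond, C3-C9 rises to a double bond, C6-C7 drops to a single bond and C9-C8 drops to a single bond. The whole change on one line is `FC(F)(F)O/[CH:8]=[CH:9]\[CH2:3][O:4][CH:7]=[CH2:6]>>FC(F)(F)O[C@@H:8]([CH2:6][CH:7]=[O:4])[CH:9]=[CH2:3]`.

The starting material, `[CH2:6]=[CH:7][O:4][CH2:3]/[CH:9]=[CH:8]\OC(F)(F)F`, is an open chain with no ring in it. O4 is its ether oxygen, and it links two carbon fragments. On one side stands C7, which carries one hydrogen and is double-bonded to the methylene end, C6. On the other side stands the methylene carbon C3, attached to C9, and C9 is double-bonded to C8. C9 and C8 carry one hydrogen each. C8 also carries the trifluoromethoxy group, attached through that group's own oxygen, and this group stands on the same side of the double bond as C3. It is the one substituent on the reacting atoms apart from hydrogen and the chain itself. Those reacting atoms, C6, C7, O4, C3, C9 and C8, form a ring of six atoms at the transition state, and its shape is a chair.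

The product, `[CH2:3]=[CH:9][C@H:8]([CH2:6][CH:7]=[O:4])OC(F)(F)F`, is again an open chain, now of five carbons. C7 and O4 make an aldehyde at one end, with C7 keeping its hydrogen. C6 is a methylene group between that aldehyde carbon and C8. C9 and C3 make a vinyl group at the other end. The trifluoromethoxy group stays on C8, which also holds one hydrogen, C6 and C9, and that carbon is a stereocentre as drawn.

51 reactions that we have computed ourselves make up a card of this reaction's class: each, as drawn, a Claisen-type [3,3]-sigmatropic rearrangement of an allyl vinyl or allyl aryl ether, sulfide or amine, each with a path that joins its two ends; all of them are computed here along the path that passes through a chair-shaped saddle point, start from a 6-substituted allyl vinyl ether, and vary in the (Z) group on the end carbon of the allyl part. The level is ωB97M-V/def2-TZVP//B3LYP-D3(BJ)/def2-SVP in the gas phase, the energies are electronic, and a barrier counts from the minimum at the reactant end of the path. On the card the middle eight tenths of the barriers run from 31.1 kcal/mol to 34.0 kcal/mol, around a median of 32.1 kcal/mol. Tried on its own members, each left out in turn, the median of the others misses the calculated barrier by 1.0 kcal/mol on the mean; 96% of these estimates lie within two kcal/mol. The card's estimate for this reaction, made without it, comes to 32.1 kcal/mol. Computed for this reaction itself, the barrier is 32.6 kcal/mol. This barrier lies inside the span in which eight of ten of the card's barriers lie. At 0.5 kcal/mol too low, the estimate's miss is about as large as the card's mean error of 1.0 kcal/mol. At the saddle point, for C6-C8 the card's middle eight tenths run from 2.35 Å to 2.44 Å, the card's estimate is 2.40 Å, the calculated length 2.36 Å; for O4-C3 the card's middle eight tenths run from 1.90 Å to 2.01 Å, the card's estimate is 1.96 Å, the calculated length 1.94 Å. As judged by how far its bonds have changed, the saddle point is central.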